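Start with the drawing, and look with me at what sits on and next to the reacting atoms: `C[C:1]1=[CH:6][CH2:8][C:10](Cc2ccccc2)=[CH:9][CH2:3]1>>C[c:1]1[cH:6][cH:8][c:10](Cc2ccccc2)[cH:9][cH:3]1.[H][H]`. As drawn, from left to right, this step is a loss of dihydrogen from a cyclohexa-1,4-diene to an arene.

Which carbons react? You are looking for C8 and C3, the two methylene carbons of the six-membered ring, and you count two ring atoms between them on either side. What sits on them? Each carries two hydrogens, and the ones that leave are H8 on C8 and H3 on C3. What stands next to C8? You find C6, which bears one hydrogen, and C10, which bears the benzyl group. And next to C3? You find C9, which bears one hydrogen, and C1, which bears the methyl group. In the reactant, C6-C1 and C9-C10 are drawn double, while C8-C6, C8-C10, C1-C3 and C3-C9 are drawn single.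

What stands on the product side? You have two separate molecules: dihydrogen and the arene, a benzene ring with a methyl group and a benzyl group on opposite ring carbons. C8 and C3 each carry one hydrogen there, and all six ring bonds are drawn alike. Which bonds are gone, and which is new? H8-C8 breaks, C3-H3 breaks, and H8-H3 forms.

All energies are electronic energies in the gas phase; each reaction energy is taken between the separate, relaxed molecules of the two sides; only the level of the energy changes: the geometries are those of B3LYP-D3(BJ)/def2-SVP. At B3LYP-D3(BJ)/def2-SVP this step's reaction energy is 1.2 kcal/mol; at B3LYP-D3(BJ)/def2-TZVP it is -0.8 kcal/mol: the reaction energy shifts by -2.0 kcal/mol; the two levels give the reaction energy opposite signs. Among the 117 steps counted for this class, the median shift is -1.9 kcal/mol and eight of ten fall between -2.1 kcal/mol and -1.6 kcal/mol; among those counted, this step lies inside that span. For a further step of this class, take 1.9 kcal/mol off the value at B3LYP-D3(BJ)/def2-SVP, and the result estimates its reaction energy at B3LYP-D3(BJ)/def2-TZVP; the margin is 0.3 kcal/mol, that span's farthest reach from its median; the margin is on the shift between the two levels alone, not on how accurate either level is. On this step: 1.2 kcal/mol less 1.9 kcal/mol gives -0.7 kcal/mol, against -0.8 kcal/mol at B3LYP-D3(BJ)/def2-TZVP, 0.1 kcal/mol away, inside the margin. B3LYP-D3(BJ)/def2-TZVP puts this step's reaction energy too low: on the same geometries ωB97M-V/def2-TZVP gives +3.8 kcal/mol. In electronic energy the step is therefore uphill, not downhill.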